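`CC[N-:9]/[N+:1](C)=[N:3]/C.CO[C:5]#[CH:7]>>CC[N:9]1[N:1](C)[N:3](C)[CH:7]=[C:5]1OC`

`CC[N-:9]/[N+:1](C)=[N:3]/C.CS[C:5]#[CH:7]>>CC[N:9]1[N:1](C)[N:3](C)[CH:7]=[C:5]1SC`

One class holds both reactions shown: taken from left to right as drawn, either one is a 1,3-dipolar cycloaddition of an azimine to an alkyne.

The azimine on the left-hand side is one and the same in both reactions: N9 bears an ethyl group and the formal negative charge, N1 bears a methyl group and the formal positive charge, and N3 bears a methyl group and is joined to N1 by a double bond. Its partner on that side is a terminal alkyne, with a triple bond between C5 and C7 and a hydrogen on C7. The right-hand side of each reaction is a single molecule, a five-membered ring of N9, N1, N3, C7 and C5. Two bonds form, N3-C7 and N9-C5, and they close this ring. The double bond N3-N1 drops to a single bond, the triple bond C7-C5 is drawn as a double bond on the right-hand side, and the formal charges on N9 and N1 are gone. No pair of atoms bonded on the left-hand side comes apart. One group is changed from one member to the other: the methoxy member carries a methoxy group, bound through oxygen, and the methylthio member a methylthio group, bound through sulfur. On each side this group sits on C5, an atom whose bonds change; on the right-hand side it stands outside the ring, on the carbon of the new bond N9-C5.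

Neither the kind of energy nor the level changes: each number is an electronic reaction energy at B3LYP-D3(BJ)/def2-SVP; lower means more negative or less positive, and a lower member is named only where the two differ by more than 1.0 kcal/mol; the structures of reactants and products were optimised once, in the gas phase, and both media use them; for both members the reaction energy is taken between the separate, relaxed molecules of the two sides, right-hand side less left-hand side.

Taken in the gas phase, the reaction energy is -62.6 kcal/mol in the methoxy member's case and -57.5 kcal/mol in the methylthio member's; the difference comes to 5.1 kcal/mol, and the lower value belongs to the methoxy member.

For the reaction energy in a conductor-like polarizable continuum model of toluene the calculation returns -59.6 kcal/mol for the methoxy member and -54.3 kcal/mol for the methylthio member; the methoxy member's reaction energy is the lower of the two, by 5.3 kcal/mol.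

The difference, the methylthio member's reaction energy less the methoxy member's, is itself a reaction energy: that of a formal exchange, the methylthio member's reaction run forwards and the methoxy member's run backwards.

Putting the conductor-like model of toluene in place of the gas phase shifts the methoxy member's reaction energy by +3.0 kcal/mol and the methylthio member's by +3.2 kcal/mol: the difference goes from +5.1 kcal/mol to +5.3 kcal/mol, a change of 0.2 kcal/mol.

From 377 reactions of this class 570 pairs were formed and counted: by size, reaction energies shift by 3.7 kcal/mol in the median and differences change by 0.8 kcal/mol; eight in ten differences change by no more than 1.7 kcal/mol; of 447 pairs with a lower member in the gas phase, that member is still the lower in the conductor-like model of toluene in 423, the other one in none, and the call is too close in 24; this pair is part of that count.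

Looking ahead to the next pair of this class, take the difference in the conductor-like model of toluene to be its value in the gas phase: within 1.7 kcal/mol of that value eight times out of ten; of the 447 ranked pairs the ranking survives in 423; for a single reaction energy the median shift is 3.7 kcal/mol, two times the difference's 0.8 kcal/mol or more; the 1.7 kcal/mol reflects how the differences scatter, not how accurate the continuum model is.

In this pair the difference changes by 0.2 kcal/mol, within the rule's 1.7 kcal/mol; in the gas phase as in the conductor-like model of toluene, the lower reaction energy belongs to the methoxy member.

How often such an estimate holds was counted on some computed cases of the class; for further cases it may hold less often.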